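`CCOC(=O)[C:8]#[N+:6][S-:4].CC[C:2]#[C:9]C(=O)OC`

Which bonds have to be made and broken at C8, C9, S4 and C2 in `CCOC(=O)[C:8]#[N+:6][S-:4].CC[C:2]#[C:9]C(=O)OC>>CCOC(=O)[c:8]1[n:6][s:4][c:2](CC)[c:9]1C(=O)OC`?

As drawn, from left to right, this step is a 1,3-dipolar cycloaddition of a nitrile sulfide to an alkyne.

Which molecules stand on each side? On the left there are two. The nitrile sulfide `CCOC(=O)[C:8]#[N+:6][S-:4]` is an open chain of three atoms: C8 is triply bonded to N6, which bears a formal plus charge, and S4 at the end of the chain bears a formal minus charge. The alkyne `CC[C:2]#[C:9]C(=O)OC` has its triple bond between C2 and C9. On the right there is one molecule, `CCOC(=O)[c:8]1[n:6][s:4][c:2](CC)[c:9]1C(=O)OC`, a five-membered ring of C8, N6, S4, C2 and C9 that bears no formal charges.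

Which bonds are new? Two bonds form. C8-C9 joins the carbon of the nitrile sulfide to the alkyne carbon C9, and S4-C2 joins the sulfur to the alkyne carbon C2.

Which bonds are gone? As drawn, no pair of atoms loses its connection. The carbon-nitrogen triple bond of the nitrile sulfide and the carbon-carbon triple bond of the alkyne are gone, and each of these pairs is joined by a ring bond on the right. The formal charges on N6 and S4 are gone as well.

What sits at the reacting atoms? C8 carries an ethyl ester group, C9 a methyl ester group and C2 an ethyl group, while S4 carries no substituent. The new bond C8-C9 therefore links the two carbons that bear ester groups, and the new bond S4-C2 puts the ethyl-bearing carbon next to the sulfur.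

In this class two molecules become one; both reaction energies are taken between the separate, relaxed molecules of the two sides, the reactant side's energy being taken off the product side's; a single level serves throughout, B3LYP-D3(BJ)/def2-SVP in the gas phase, for geometries and harmonic frequencies too. For this step the calculation gives a reaction energy of -86.7 kcal/mol in electronic energy and of -82.9 kcal/mol with zero-point energy: its correction is +3.8 kcal/mol. Joining two molecules into one turns part of their free motion into vibrations; each vibration holds zero-point energy even at absolute zero, and the product side carries more of that energy. Whatever the class, over 22,029 computed steps in which two molecules become one, the largest with 28 non-hydrogen atoms, the corrections have their median at +4.5 kcal/mol; +3.4 kcal/mol to +5.6 kcal/mol holds four in five; so a step of no known class is estimated by its electronic reaction energy plus 4.5 kcal/mol, with 1.1 kcal/mol as the margin. That margin comes from the classes counted, most of them cycloadditions, and holds less often outside them. Narrowed to this class (396 counted steps) the median correction is +4.1 kcal/mol and four in five fall between +3.6 kcal/mol and +4.8 kcal/mol; this step's own correction lies inside that range. The reaction energy with zero-point energy of a further step of this class is estimated by its electronic reaction energy plus 4.1 kcal/mol, the margin being 0.7 kcal/mol, that range's farthest reach from its median; what the margin covers is the correction's spread, not the error of a reaction energy. Here the rule by the count of molecules yields -82.2 kcal/mol and the calculation -82.9 kcal/mol: a gap of 0.7 kcal/mol, inside that rule's margin of 1.1 kcal/mol. By the class's median, -86.7 kcal/mol plus 4.1 kcal/mol, the estimate for this step is -82.6 kcal/mol: a gap of 0.3 kcal/mol to the computed -82.9 kcal/mol, inside the class's margin of 0.7 kcal/mol; the nearer estimate is the class's. B3LYP-D3(BJ)/def2-SVP puts this step's electronic reaction energy too high: on the same geometries ωB97M-V/def2-TZVP gives -95.0 kcal/mol.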